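`COC(OC)[C@@H:2]([SiH3:8])[C:3](C)=[O:5]`

What sits at the reacting atoms? In the reactant, C2 carries the silyl group through silicon Si8, along with one hydrogen and an acetal carbon bearing two methoxy groups, and its neighbour C3 is a ketone carbon with a methyl group and the carbonyl oxygen O5. Here is the reaction as drawn, with those labels: `COC(OC)[C@@H:2]([SiH3:8])[C:3](C)=[O:5]>>COC(OC)/[CH:2]=[C:3](/C)[O:5][SiH3:8]`. The step drawn here, read from left to right, is a 1,3-shift of a silyl group from carbon to oxygen.

What are you looking at on each side? On the left you have an alpha-silyl ketone, and C2 is a stereocentre, drawn with a defined configuration. On the right you have a silyl enol ether: C2 and C3 are now the two vinylic carbons, the double bond is drawn with a defined geometry, and C2 is no longer a stereocentre. Which bond is new? Si8-O5 forms. Which one is gone? Si8-C2 breaks. Si8 passes from C2 to O5, and C3, bonded to both, stands between them. What happens to the old carbonyl unit? C2-C3 rises to a double bond, and C3-O5 drops to a single bond.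

Only the level of the energy changes: the geometries are those of B3LYP-D3(BJ)/def2-SVP; electronic energies in the gas phase are used throughout; by reaction energy is meant the difference between the reactant and the product, each at its lowest located minimum. The reaction energy of this step is -11.7 kcal/mol at M06-2X/def2-TZVP, -8.0 kcal/mol at ωB97M-V/def2-TZVP: a shift of +3.7 kcal/mol. In this class, with 203 steps counted, shifts run from +2.5 kcal/mol to +3.4 kcal/mol in eight cases of ten, with a median of +2.9 kcal/mol; this step is among those counted and lies over that span. For a further step in this class, the estimate of the reaction energy at ωB97M-V/def2-TZVP is the value at M06-2X/def2-TZVP plus 2.9 kcal/mol, allowing 0.5 kcal/mol (how far the span above reaches from its median); what the margin covers is the shift's spread among the counted steps, not the error of either level. Worked on this step, -11.7 kcal/mol plus 2.9 kcal/mol makes -8.8 kcal/mol, where ωB97M-V/def2-TZVP gives -8.0 kcal/mol, 0.8 kcal/mol away, outside the margin.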